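`CC(=O)OC[N+:9]([B-:5](F)(F)[CH2:1][CH:7]=[CH2:6])=[CH2:2]>>CC(=O)OC[N:9]([B:5](F)F)[CH2:2][CH2:6][CH:7]=[CH2:1]`

`COC(=O)C[N+:9]([B-:5](F)(F)[CH2:1][CH:7]=[CH2:6])=[CH2:2]>>COC(=O)C[N:9]([B:5](F)F)[CH2:2][CH2:6][CH:7]=[CH2:1]`

Each of the two reactions drawn here, read from left to right, is a transfer of the allyl group from boron to the imine carbon within the adduct of an allylborane with an imine, over a ring of six, giving an aminoborane.

Same in both: the reacting skeleton. B5 carries two fluorines and the allyl chain C1, C7, C6, with C6 as the terminal alkene carbon. B5 is also attached to N9 of an iminium unit, whose double bond runs to the methylene carbon C2. As drawn, N9 has the formal plus charge and B5 the formal minus. Going round B5, C1, C7, C6, C2, N9 gives the ring of six. C6-C2 forms and C1-B5 breaks. In the same step C6-C7 drops to a single bond, C7-C1 rises to a double bond, and N9-C2 drops to a single bond.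

The one change is the group on N9. In the acetoxymethyl member, a methylene on N9 is bonded to the oxygen of an acetate ester. In the (methoxycarbonyl)methyl member, a methylene on N9 is bonded to the carbonyl carbon of a methyl ester. Either way the group hangs off the ring at N9, an atom next to C2, which gains a bond, and next to B5, which loses one. Each product is a neutral aminoborane: N9 carries its group, the difluoroboron unit at B5, and the chain C2, C6, C7, C1, which ends in a terminal alkene.

One set of geometries, from the gas phase, serves both media; which barrier is the lower is said only for gaps over 1.0 kcal/mol; the zero of both barriers is the reactant at its lowest located minimum; electronic energy and the level B3LYP-D3(BJ)/def2-SVP apply to every barrier here.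

In the gas phase the barrier is 3.1 kcal/mol for the acetoxymethyl member and 4.4 kcal/mol for the (methoxycarbonyl)methyl member, a gap of 1.3 kcal/mol with the acetoxymethyl member as the lower.

The barriers in a conductor-like polarizable continuum model of acetonitrile are 4.8 kcal/mol for the acetoxymethyl member and 5.6 kcal/mol for the (methoxycarbonyl)methyl member; with 0.8 kcal/mol between the two, the barriers are too close to call.

The barriers move by +1.7 kcal/mol for the acetoxymethyl member and by +1.2 kcal/mol for the (methoxycarbonyl)methyl member between the gas phase and the conductor-like model of acetonitrile; the gap, the (methoxycarbonyl)methyl member's barrier less the acetoxymethyl member's, goes from +1.3 kcal/mol to +0.8 kcal/mol: a move of 0.5 kcal/mol.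

Over 213 counted pairs, made of 158 reactions of this class, a single barrier moves by a median of 2.0 kcal/mol, the gap of a pair by a median of 0.5 kcal/mol, signs left aside; eight of ten gaps stay within 1.0 kcal/mol; of the 136 pairs whose gap is called in the gas phase, the order in the conductor-like model of acetonitrile is the same in 119, the reverse in none and too close to call in 17; the class's count takes in this pair too.

If a further pair of this class is in question, the gap in the gas phase stands for the gap in the conductor-like model of acetonitrile, give or take 1.0 kcal/mol in eight cases of ten; the barriers themselves move at least twice as far: 2.0 kcal/mol in the median against 0.5 kcal/mol; the 1.0 kcal/mol comes from the spread of the gaps' moves and says nothing of the error of the continuum model.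

Worked on this pair: a move of 0.5 kcal/mol, within the allowance of 1.0 kcal/mol; the acetoxymethyl member has the lower barrier in the gas phase; in the conductor-like model of acetonitrile the two are too close to call.

How often such an estimate holds was counted on some computed cases of the class; for further cases it may hold less often.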